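Let us take this one slowly, and put the step on the board: `CO[c:8]1[cH:5][cH:6]o[cH:3]1.COC(=O)OC[CH:1]=[O:2]>>COC(=O)OC[C@@H:1]1[C@@H:3]2O[C@@H:6]([CH:5]=[C:8]2OC)[O:2]1`. The forecaster reasoned at the outset that the five-membered ring would have to give up its aromatic character to reach the bicyclic product. The step drawn here, read from left to right, is a hetero-Diels-Alder reaction of a diene with a heterodienophile. Partner A is `CO[c:8]1[cH:5][cH:6]o[cH:3]1`, which bears C3, C5, C6 and C8, and partner B is `COC(=O)OC[CH:1]=[O:2]`, which bears C1 and O2.

Before we follow that thought any further, we read the drawing carefully. Two new bonds form, C3-C1 and C6-O2. C8-C5 rises to a double bond, and C3-C8, C5-C6 and C1-O2 each drop to a single bond. The methoxy group stands on C8, and the carbonate side chain reaches C1 through a methylene group. The product is a bicycle whose one-atom bridge is the old furan oxygen, with C5 and C8 in one two-atom bridge and C1 and O2 in the other. The reacting atoms form a ring of six atoms, and the path is exo.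

Now we pick up the forecaster's line again. The forecaster reasoned that the methoxy group on C8 would raise the nucleophilic character of the ring. It reasoned that the carbonate group would sharpen the electrophilic character of C1. The forecaster expected C3 and C1 to meet as nucleophile and electrophile, and it expected their bond to run ahead at the transition state. The carbonyl oxygen should be a reluctant partner for C6, so C6-O2 should lag and should stand longer than C3-C1 at the transition state. The forecaster reasoned that the ring's aromatic character and an unactivated aldehyde would both count against the electronic barrier. It reasoned that the lost freedom of two molecules associating would push the free-energy barrier further up. The forecaster expected a transition state neither early nor late but central, since the aromatic character would have to be broken and the product would be only weakly bound.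

We turn to the structure itself. The calculation locates a saddle point between the two sides, with a single imaginary frequency of 408i cm-1. Its carbon-carbon contact has C3-C1 at 1.81 Å at the transition state. The forecast of 2.05 Å for C3-C1 came out 0.24 Å too long. At the oxygen end of the new ring the same structure has C6-O2 at 2.12 Å. The forecast of 2.38 Å for C6-O2 came out 0.26 Å too long. For scale, we write beside these C3-C1 at 1.57 Å at the product end of the path and C6-O2 at 1.45 Å.

Lengths are one measure, and we want a second one on the board. Bond orders are Wiberg bond orders in the IAO basis and charges are IAO charges, at B3LYP-D3(BJ)/def2-SVP. The saddle point carries a C3-C1 bond order of 0.62 at the transition state and a C6-O2 bond order of 0.32. C3-C1 stands at 66% of its change in bond order, and C6-O2 stands at 35% of its change in bond order. The two forming bonds have made 51% of their change in bond order on average. The blind forecast that the transition state would be central holds: the saddle point is central. Of the stretching of the two forming bonds in the imaginary mode, C3-C1 makes up 54%. Along the path the bonds change in one stage. Inside the old ring the computed structure has a C8-C5 bond order of 1.47 at the transition state, a C3-C8 bond order of 1.13 and a C5-C6 bond order of 1.30. The carbonyl stands at a C1-O2 bond order of 1.34.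

Which way does charge travel between the two molecules? Partner A has given up 0.36 e of charge at the transition state, and partner B has taken up 0.36 e of charge at the transition state. On the carbonyl oxygen we put a charge of -0.39 e on O2 at the reactant end of the path beside a charge of -0.54 e on O2 at the transition state. On the ring side we do the same for C6, with a charge of 0.01 e on C6 at the reactant end of the path and a charge of 0.18 e on C6 at the transition state. The frontier orbitals belong on the board here too. Partner A has the HOMO of partner A at -5.8 eV at B3LYP-D3(BJ)/def2-SVP and the LUMO of partner A at 0.3 eV at B3LYP-D3(BJ)/def2-SVP. Partner B has the HOMO of partner B at -7.3 eV at B3LYP-D3(BJ)/def2-SVP and the LUMO of partner B at -1.0 eV at B3LYP-D3(BJ)/def2-SVP. The gap from the HOMO of partner A to the LUMO of partner B at B3LYP-D3(BJ)/def2-SVP, 4.7 eV, is smaller than the gap from the HOMO of partner B to the LUMO of partner A at B3LYP-D3(BJ)/def2-SVP, 7.5 eV.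

That leaves the energies, which we have kept for the end. Here the level is M06-2X/def2-TZVP//B3LYP-D3(BJ)/def2-SVP in the gas phase, energies are told in free energy (harmonic, 1 M) and a barrier is measured from the separated molecules, save where something else is named. Splitting the saddle point into distortion and interaction, the 26.4 kcal/mol of electronic energy to distort partner A, the 22.0 kcal/mol of electronic energy to distort partner B and the electronic interaction energy of -33.9 kcal/mol between them add up to the barrier of 14.5 kcal/mol in electronic energy above the separated molecules at B3LYP-D3(BJ)/def2-SVP in the gas phase. The two sides of the step stand apart by a reaction energy of 9.9 kcal/mol at M06-2X/def2-TZVP//B3LYP-D3(BJ)/def2-SVP in the gas phase, in free energy (harmonic, 1 M), between the separate, relaxed molecules of the two sides. For the climb itself the calculation arrives at a barrier of 30.7 kcal/mol at M06-2X/def2-TZVP//B3LYP-D3(BJ)/def2-SVP in the gas phase, in free energy (harmonic, 1 M), above the separated molecules. The blind forecast of 32.0 kcal/mol for the barrier in free energy (harmonic, 1 M) above the separated molecules at M06-2X/def2-TZVP//B3LYP-D3(BJ)/def2-SVP in the gas phase came out 1.3 kcal/mol too high, which counts as a hit.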